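How high is the barrier of `O=C1[C@H](O[C@H](OCC[C:8]#[CH:9])C=C1)CO.Fc1ccc(cc1)C[N:7]=[N+:6]=[N-:5]>>c1c(ccc(c1)F)C[n:7]1[c:8](CCO[C@H]2O[C@H](CO)C(=O)C=C2)[cH:9][n:5][n:6]1`, and how long are C9-N5 and C8-N7 at the saddle?

The forecaster reasoned that the alkyne would be unactivated. The forecaster was given the structures, the changing bonds, the method and the questions, and no number. The forecaster argued that a saturated two-carbon tether should shield the alkyne from the enone and the acetal oxygen. It judged that the fluorine on the distant arene should not affect the electronics much either. The barrier should therefore resemble that of a simple alkyl azide with an alkyl alkyne, the forecaster reasoned. The forecaster reasoned that azide and alkyne would both have to bend from their linear shapes, and that this distortion would be the main cost. It expected the loss of noncovalent attraction between the partners to add to the barrier. The forecaster expected a further penalty from the benzyl group and the alkyl tether lying next to each other. The forecaster reasoned from these costs to one figure for the barrier.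

For the transition state, the forecaster reasoned that the bond to the substituted nitrogen should run ahead of the bond to the terminal nitrogen. It expected the substituents at C8 and N7 to stretch C8-N7 slightly. The forecaster concluded that C9-N5 should be the longer bond of the two.

In the reactants, C8 and C9 are the alkyne carbons, and N5, N6 and N7 make up the azide. In the product, C9 is bonded to N5 and C8 to N7 in the triazole ring, and the fluorobenzyl group stands on N7.

This is a cycloaddition of an azide to a terminal alkyne that gives the 1,5-triazole.

Behind the energies and structures stands a neural network potential, OrbMol v2. The potential was built to copy ωB97M-V with def2-TZVPD. Geometries and energies both include a correction from a small network taught on similar steps at the potential's target DFT level.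

Gas-phase electronic energy is meant, measured from the complex of both partners.

The calculation arrives at a barrier of 23.8 kcal/mol. The blind guess of 24.0 kcal/mol for the barrier was 0.2 kcal/mol too high. The step as a whole comes with a reaction energy of -71.3 kcal/mol between the minima at either end. A single conformer and arrangement of the partners was followed, and a lower one may exist.

Now the bonds themselves. Wiberg bond orders and charges are from GFN2-xTB. The saddle point has a C9-N5 bond order of 0.30 at the saddle point and a C8-N7 bond order of 0.22. The same structure also has a C9-C8 bond order of 2.57, an N7-N6 bond order of 1.48 and an N6-N5 bond order of 2.02.

The product has a C9-N5 separation of 1.36 Å at the path's end and C8-N7 measuring 1.35 Å at the end of the path. The optimised transition state has C9-N5 at 2.08 Å. The guess of 2.20 Å for C9-N5 lay 0.12 Å too long. For the other forming bond, the same structure has a C8-N7 length of 2.20 Å in the transition structure. The guess of 2.09 Å for C8-N7 proved 0.11 Å too short.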